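How high is the barrier when the aryl ring on this pyrazole swings past its neighbours? We put the molecule on the board: `[n:11]1(-[c:7]2[c:5](cc(c[c:9]2[Cl:4])Cl)[Cl:8])[n:10]c([c:3]([c:6]1-[n:1]1c(cc[c:2]1C)C)C)C(=O)NC1CCCCC1` We read the moving part as the bond N11-C7, which joins the pyrazole ring to the trichlorophenyl ring. What happens here is a rotation about the bond linking two aromatic rings, through the flat form. Next to the axis, N10 is bare, C6 bears an aryl ring, C5 bears a chlorine and C9 bears a chlorine. The pyrrole ring sits on C6 through N1, with a methyl group on C2 and another on the carbon at the opposite side of N1, while C3 carries its own methyl group and the cyclohexyl carboxamide sits on the next carbon round. A neural network potential named OrbMol v2 gave energies and geometries.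

The forecaster, seeing only the drawing, reasoned that the chlorines on C5 and C9 forbade any useful conjugation, leaving the aryl ring nearly perpendicular to the pyrazole at the start, with a slight tilt from the unequal sides and from a chlorine settling against the pyrrole face. It judged that the pyrrole ring also stood almost perpendicular to the pyrazole, held there by its own methyls and by the methyl on C3. In the flat form that drove Cl8 towards N1, into the gap between the methyls straddling the pyrazole plane, and the forecaster took this as the main clash. It counted Cl4 pressing on the lone pair of N10 as a smaller but real repulsion. Splaying of the ring substituents and bending of bonds promised some relief, yet the forecaster still looked for a high barrier, with the pyrrole buttressed by the C3 methyl and the flat form strongly bent out of plane. It regarded the carboxamide as too remote to play any part.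

Now we turn to the calculation. The zero is the first minimum, in gas-phase electronic energy, unless said otherwise. The computation gives a 24.6 kcal/mol barrier in electronic energy. One initial conformer underlies the barrier. On the barrier in electronic energy the forecaster said 29.0 kcal/mol, which is 4.4 kcal/mol too high. We also read a free energy barrier of 24.5 kcal/mol at 298 K (Grimme's treatment of low modes). The potential approximates ωB97M-V with def2-TZVPD. We next follow the aryl ring through its turn. The angle between the two ring planes reads 5° in the transition structure, against about 70° in the form it leaves and about 70° in the form it reaches. On the twist at the start the forecaster gave 80°, which is about 10° too wide. At the saddle point the torsion angle C6-N11-C7-C9 comes to -176°. We mark the two edges of the ring as it passes. In the flat form C6 lines up with C5, and N10 with C9. On the edge where C6 faces C5, the closest contact at the saddle point is N1···Cl8 at 2.80 Å. Where N10 passes C9, N10···Cl4 closes to 2.71 Å at the saddle point. A turn about C6-N1 comes with the motion. Then we check the bond that carries the turn. N11-C7 goes from 1.42 Å through 1.44 Å in the transition structure to 1.42 Å. The angle N11-C7-C9 is 120° at all three points. We finish by comparing the two ends of the step. End minus start is 0.1 kcal/mol in electronic energy, too little to call one the lower. The free energy of the step at 298 K comes to 0.1 kcal/mol. One path remains off the board. One ring is symmetric about the axis in the drawing, so a turn in the opposite sense brings equivalent atoms together; it was not computed.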